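`FC(F)[C:4]#[N+:5][S-:1].C[C:2](C)=[CH:3]OC(F)(F)F>>C[C:2]1(C)[C:4](C(F)F)=[N:5][S:1][C@@H:3]1OC(F)(F)F`

`FC(F)[C:4]#[N+:5][S-:1].C[C:2](C)=[CH:3]C=O>>C[C:2]1(C)[C:4](C(F)F)=[N:5][S:1][C@H:3]1C=O`

Each of the two reactions drawn here, read from left to right, is a 1,3-dipolar cycloaddition of a nitrile sulfide to an alkene.

The trifluoromethoxy member and the formyl member start from the same nitrile sulfide. In it, C4 carries a difluoromethyl group and is drawn with a triple bond to N5, and N5 is bonded to S1. N5 carries the formal positive charge and S1 the formal negative one. The alkene in both members has the same frame as well: C2 carries two methyl groups and has a double bond to C3, and C3 carries one hydrogen and one further group.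

The bond work is also shared. Two bonds form, C4-C2 and S1-C3, in the same step. As drawn, no bond is lost entirely. C4-N5, drawn triple in the nitrile sulfide, is drawn double in the product, and C2-C3 drops to a single bond.

The one thing changed is the further group on C3. The trifluoromethoxy member has a trifluoromethoxy group there, attached through its oxygen, and the formyl member has a formyl group, attached through its carbon. C3 is one end of the new bond S1-C3, so the changed group sits directly on an atom that takes on a bond.

Each product is a five-membered ring holding one sulfur, one nitrogen and three carbons. Going round it, the ring runs S1, N5, C4, C2, C3. C4 keeps the difluoromethyl group, C2 the two methyl groups, and C3 its hydrogen and the changed group.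

The energies in both media rest on the geometries optimised in the gas phase; all barriers here are electronic energies from one level, B3LYP-D3(BJ)/def2-SVP; a gap is called only where it is larger than 1.0 kcal/mol; the two barriers have the same kind of zero: the separated molecules.

In the gas phase the calculation gives 3.8 kcal/mol for the trifluoromethoxy member and 2.2 kcal/mol for the formyl member; the formyl member's is the lower by 1.6 kcal/mol.

In a conductor-like polarizable continuum model of toluene, the trifluoromethoxy member has a barrier of 4.8 kcal/mol and the formyl member one of 3.4 kcal/mol, a gap of 1.4 kcal/mol with the formyl member as the lower.

With the change of medium the trifluoromethoxy member's barrier moves by +1.0 kcal/mol and the formyl member's by +1.2 kcal/mol; the gap between the two, counted as the formyl member's barrier less the trifluoromethoxy member's, changes from -1.6 kcal/mol to -1.4 kcal/mol, by 0.2 kcal/mol.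

Among 522 counted pairs that 364 reactions of the class form, the sizes of the moves have these medians: 1.5 kcal/mol for a barrier, 0.3 kcal/mol for a gap; for eight of ten gaps the move is 0.6 kcal/mol or less; 284 of the pairs have a gap that is called in the gas phase: in the conductor-like model of toluene the order is kept in 258 of these, turned round in none and too close to call in 26; this pair is one of those counted.

Where a further pair of the class comes in, the gap in the gas phase stands for the gap in the conductor-like model of toluene, give or take 0.6 kcal/mol in eight cases of ten; a barrier by itself moves by 1.5 kcal/mol in the median, at least twice as far as a gap (0.3 kcal/mol); these numbers leave aside how near the continuum model comes to the truth.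

This pair's own move of the gap, 0.2 kcal/mol, lies within the 0.6 kcal/mol that covers eight cases of ten; the order of the two holds, with the formyl member the lower in the gas phase as in the conductor-like model of toluene.

How often such an estimate holds was counted on some computed cases of the class; for further cases it may hold less often.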